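In `CO[CH:1]=[CH2:5].O=[N+]([O-])c1cccc([C:4](=[O:9])[O:7][OH:6])c1>>CO[C@@H:1]1[CH2:5][O:6]1.O=[N+]([O-])c1cccc([C:4]([OH:9])=[O:7])c1`, the bonds to be made are C5-O6, C1-O6 and H6-O9, and the bonds to be broken are O6-H6 and O6-O7. As drawn, from left to right, this step is an epoxidation of an alkene by a peracid (the Prilezhaev reaction). O6 leaves the peroxy chain of `[O:9]=[C:4]([O:7][OH:6])c1cccc([N+](=O)[O-])c1` and ends up bound to both alkene carbons of `[CH2:5]=[CH:1]OC`, C1 and C5, while H6 passes from O6 to O9. C1 is the carbon that carries the methoxy group, and C5 is the methylene end. C5-C1 drops to a single bond. On the acid side, C4-O9 drops to a single bond and O7-C4 rises to a double bond, giving the carboxylic acid group of `O=C(O)c1cccc([N+](=O)[O-])c1`. The product `CO[C@@H]1CO1` holds a three-membered ring of two carbons and one oxygen.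

How high does this step stand above the separated molecules? How far does that figure move when the kind of energy is changed, and how far when the same structures are taken to another level of theory?

The level here is ωB97M-V/def2-TZVP//B3LYP-D3(BJ)/def2-SVP in the gas phase and the kind of energy electronic energy, save where another is named; a barrier is measured from the separated molecules. The starting figure from the calculation is an 18.3 kcal/mol barrier at ωB97M-V/def2-TZVP//B3LYP-D3(BJ)/def2-SVP in the gas phase, in electronic energy, above the separated molecules. Zero-point energy is the first term to enter, and with it the step has an 18.4 kcal/mol barrier at ωB97M-V/def2-TZVP//B3LYP-D3(BJ)/def2-SVP in the gas phase, in electronic energy with zero-point energy, above the separated molecules. The enthalpy of activation is the enthalpy difference between the transition state and the separated reactants at a given temperature. For this saddle point the corresponding entry is an 18.4 kcal/mol barrier at ωB97M-V/def2-TZVP//B3LYP-D3(BJ)/def2-SVP in the gas phase, in enthalpy, above the separated molecules. Turning to free energy, the step has a 29.6 kcal/mol barrier at ωB97M-V/def2-TZVP//B3LYP-D3(BJ)/def2-SVP in the gas phase, in free energy (harmonic, 1 atm), above the separated molecules. With the low modes treated after Grimme, the same saddle point stands at a 31.0 kcal/mol barrier at ωB97M-V/def2-TZVP//B3LYP-D3(BJ)/def2-SVP in the gas phase, in free energy (low modes after Grimme, 1 atm), above the separated molecules. The final variable in this series is the standard state: the harmonic treatment then gives a 27.7 kcal/mol barrier at ωB97M-V/def2-TZVP//B3LYP-D3(BJ)/def2-SVP in the gas phase, in free energy (harmonic, 1 M), above the separated molecules, and the treatment of low modes after Grimme gives a 29.1 kcal/mol barrier at ωB97M-V/def2-TZVP//B3LYP-D3(BJ)/def2-SVP in the gas phase, in free energy (low modes after Grimme, 1 M), above the separated molecules.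

Now the kind of energy returns to electronic energy, and the level varies. One set of structures, the saddle point and the minima on both sides as optimised at B3LYP-D3(BJ)/def2-SVP, gives a barrier in electronic energy above the separated molecules in the gas phase of 6.7 kcal/mol at B3LYP-D3(BJ)/def2-SVP, 4.8 kcal/mol at B3LYP-D3(BJ)/6-31G(d), 21.9 kcal/mol at M06-2X/def2-TZVP, 12.1 kcal/mol at PBE0-D3(BJ)/def2-TZVP and 18.3 kcal/mol at ωB97M-V/def2-TZVP. Each shift can also be read against the level of the geometry itself. For the first comparison, going from B3LYP-D3(BJ)/def2-SVP to B3LYP-D3(BJ)/6-31G(d)//B3LYP-D3(BJ)/def2-SVP, in electronic energy in the gas phase, lowers the barrier, counted from the separated molecules, by 1.9 kcal/mol. For the second, going from B3LYP-D3(BJ)/def2-SVP to M06-2X/def2-TZVP//B3LYP-D3(BJ)/def2-SVP, in electronic energy in the gas phase, raises the barrier, counted from the separated molecules, by 15.2 kcal/mol. For the third, going from B3LYP-D3(BJ)/def2-SVP to PBE0-D3(BJ)/def2-TZVP//B3LYP-D3(BJ)/def2-SVP, in electronic energy in the gas phase, raises the barrier, counted from the separated molecules, by 5.4 kcal/mol.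

Where does the step lead? The path ends with a -56.2 kcal/mol reaction energy at B3LYP-D3(BJ)/def2-SVP in the gas phase, in electronic energy, between the minima at the two ends of the path. The step delivers a -55.6 kcal/mol reaction energy at ωB97M-V/def2-TZVP//B3LYP-D3(BJ)/def2-SVP in the gas phase, in electronic energy, between the minima at the two ends of the path.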